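`C[c:5]1[c:2](N)[n:9][nH][c:4]1O`

Bonds to make and break, by label, sit among C4, C5, C2 and N9 in `C[c:5]1[c:2](N)[n:9][nH][c:4]1O>>C[C:5]1=[C:2](N)[N:9]2N[C:4]21O`. In this step a carbon-nitrogen bond forms, an aromatic carbon-carbon bond becomes a double bond, an aromatic carbon-carbon bond becomes a single bond, two aromatic carbon-nitrogen bonds become single bonds and an aromatic nitrogen-nitrogen bond becomes a single bond; the steps of its class, steps that start from one molecule, taken from two public data sets and computed anew, all share this pattern of bonds between the same elements. Of a structure only the changing bonds, and which of them have an atom in common, decide on membership; 10 non-hydrogen atoms is the largest member's size.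

The reactant is a pyrazole, a five-membered ring of C4, C5, C2, N9 and one unlabelled nitrogen, which carries hydrogen and is bonded to N9 and C4. C5 carries the methyl group, C2 the amino group and C4 the hydroxyl group; N9 carries neither a substituent nor a hydrogen. C4 and N9 have no bond between them in the reactant: the unlabelled nitrogen links them on one side, C5 and C2 on the other. C4-N9 is the one bond that forms, and nothing on the drawing breaks outright. C4-C5 drops to a single bond, C2-C5 rises to a double bond and C2-N9 drops to a single bond. The product is an isomer of the reactant with two new rings sharing the new C4-N9 bond: a three-membered ring of C4, N9 and the unlabelled nitrogen, and a four-membered ring of C4, C5, C2 and N9. C4 now bears the hydroxyl group, C5, N9 and the unlabelled nitrogen, all by single bonds. N9 is bonded to C2, C4 and the unlabelled nitrogen. C5 and C2 bear the methyl and amino groups on the new double bond.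

The two barriers told here count from the minimum at the reactant end of the path; in this class one molecule passes through the saddle point; all at B3LYP-D3(BJ)/def2-SVP, geometries and harmonic frequencies too, as an ideal gas at 298.15 K and 1 atm. Zero-point energy, thermal enthalpy and entropy all change on the way up; the first two changes, and minus the temperature times the third, make the electronic barrier a free energy of activation. A correction of -2.2 kcal/mol leads from this step's barrier of 85.3 kcal/mol in electronic energy to 83.1 kcal/mol in free energy. Counted over 54 of the class's steps, the correction has a median of -2.9 kcal/mol; the middle four fifths reach from -3.5 kcal/mol to -1.8 kcal/mol; the step told here lies inside that range. On a further step of the class take 2.9 kcal/mol off the electronic barrier and keep a margin of 1.1 kcal/mol: that held in at least four of five counted steps. What the median correction gives here, 82.4 kcal/mol, misses the computed 83.1 kcal/mol by 0.7 kcal/mol: inside the margin.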